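Take the step as drawn, `C[Si-:7](C)[S@H+:1]CCC(F)F>>C[SiH:7](C)[S:1]CCC(F)F`, and start with the atoms that react. What sits on silicon? Si7 carries two methyl groups, a formal negative charge and a bond to S1. And on sulfur? S1 carries a formal positive charge, the hydrogen H1 and a chain of three carbons: two methylene groups, then a carbon end with two fluorines and one hydrogen. As drawn, from left to right, this step is a shift of a hydrogen from sulfur to silicon in the Lewis adduct of a silylene with a single thiol molecule, the second half of the insertion into the S-H bond, computed in the gas phase. Which bonds change, then? The S1-H1 bond breaks and the Si7-H1 bond forms, with H1 as the one atom that changes partner. What is new in `C[SiH:7](C)[S:1]CCC(F)F`? Si7 now bears the former H1 beside its two methyl groups, S1 bears its chain and Si7 alone, and both formal charges are gone. Gas phase, electronic energies, barriers from the reactant at its lowest located minimum; the geometries come from B3LYP-D3(BJ)/def2-SVP. At B3LYP/def2-SVP this step's barrier is 8.0 kcal/mol, at B3LYP-D3(BJ)/def2-SVP 9.9 kcal/mol: a move by +1.9 kcal/mol. The moves of 141 steps computed alike in its class have the median +0.7 kcal/mol; between -0.7 kcal/mol and +2.0 kcal/mol fall eight of ten moves: this step lies inside that span. Here the allowance outweighs the class's median move, +0.7 kcal/mol; the barrier at B3LYP-D3(BJ)/def2-SVP of a next step computed alike is estimated by its barrier at B3LYP/def2-SVP with the class's median added, give or take 1.4 kcal/mol: among the steps counted the allowance covered eight of ten or more. Left as they are, this step's two barriers are 1.9 kcal/mol apart; with the median added the sum reads 8.7 kcal/mol and misses by 1.2 kcal/mol: within the allowance. This step does not belong to the 141 steps counted.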